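Reading the structures first: in `C[B:8](C)[CH2:4][C:7](C(F)(F)F)=[O:3]>>C[B:8](C)[O:3][C:7](C(F)(F)F)=[CH2:4]`, B8 carries two methyl groups and sits on the methylene carbon C4, which is joined to the carbonyl carbon C7. C7 also bears the trifluoromethyl group and is double-bonded to O3. On the right side, B8 sits on O3, C4 and C7 share a double bond, and the trifluoromethyl group is still on C7. As drawn, from left to right, this step is a 1,3-shift of boron from carbon to oxygen in an alpha-boryl ketone. So B8-O3 forms and B8-C4 breaks, while C7-O3 drops to a single bond and C4-C7 rises to a double bond.

What would one guess from that alone? From the structures one would expect the empty orbital on boron to make the shift easy. The forecaster reasoned that the oxygen lone pair could begin to reach boron while the carbon-boron bond was still intact. It thought the neighbouring carbonyl should accept electron density from the polarised carbon-boron bond. The forecaster judged that the trifluoromethyl group should make O3 a weaker donor toward boron. It also expected the same group to stabilise the negative charge developing at the saddle point, and it judged that the two effects would roughly cancel. For the whole step, the forecaster reasoned that a boron-oxygen bond should be stronger than a boron-carbon bond. It expected the trade of a carbon-boron bond and a carbon-oxygen pi bond for an oxygen-boron bond and a carbon-carbon pi bond to release energy.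

Now the height of the climb, and first the conventions. Note to self: unless something else is named, an energy here is an electronic energy at ωB97M-V/def2-TZVP on geometries from B3LYP-D3(BJ)/def2-SVP in the gas phase, and a barrier is counted from the reactant at its lowest located minimum. For this step the calculation has a barrier in electronic energy above the reactant at its lowest located minimum at ωB97M-V/def2-TZVP//B3LYP-D3(BJ)/def2-SVP in the gas phase that comes to 15.5 kcal/mol. The blind forecast of 12.0 kcal/mol for the barrier in electronic energy above the reactant at its lowest located minimum at ωB97M-V/def2-TZVP//B3LYP-D3(BJ)/def2-SVP in the gas phase came out 3.5 kcal/mol too low.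

There is a second place to start the count. Started there, the step shows a barrier in electronic energy above the minimum at the reactant end of the path at ωB97M-V/def2-TZVP//B3LYP-D3(BJ)/def2-SVP in the gas phase that comes to 15.1 kcal/mol.

Next question: what does the method do to the number? Keeping the structures of the saddle point and of the minima on both sides as B3LYP-D3(BJ)/def2-SVP gave them, the barrier in electronic energy above the reactant at its lowest located minimum in the gas phase is 16.6 kcal/mol at B3LYP-D3(BJ)/def2-SVP, 17.4 kcal/mol at M06-2X/6-311+G(d,p), 13.9 kcal/mol at PBE0-D3(BJ)/def2-SVP and 15.5 kcal/mol at ωB97M-V/def2-TZVP. In electronic energy in the gas phase, the change from B3LYP-D3(BJ)/def2-SVP to M06-2X/6-311+G(d,p)//B3LYP-D3(BJ)/def2-SVP moves the barrier, counted from the reactant at its lowest located minimum, by 0.8 kcal/mol, which counts as about the same. In electronic energy in the gas phase, the change from B3LYP-D3(BJ)/def2-SVP to PBE0-D3(BJ)/def2-SVP//B3LYP-D3(BJ)/def2-SVP lowers the barrier, counted from the reactant at its lowest located minimum, by 2.7 kcal/mol.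

Solvent comes last, with two continuum models for each of two solvents. Going from the gas phase to a conductor-like polarizable continuum model of toluene at B3LYP-D3(BJ)/def2-SVP, in electronic energy, moves the barrier, counted from the reactant at its lowest located minimum, by 0.7 kcal/mol, which counts as about the same. Going from the gas phase to the SMD (solvation model based on density) continuum model of toluene at B3LYP-D3(BJ)/def2-SVP, in electronic energy, moves the barrier, counted from the reactant at its lowest located minimum, by 1.0 kcal/mol, which counts as about the same. On to the second solvent. Going from the gas phase to a conductor-like polarizable continuum model of acetonitrile at B3LYP-D3(BJ)/def2-SVP, in electronic energy, raises the barrier, counted from the reactant at its lowest located minimum, by 1.3 kcal/mol. Going from the gas phase to the SMD (solvation model based on density) continuum model of acetonitrile at B3LYP-D3(BJ)/def2-SVP, in electronic energy, raises the barrier, counted from the reactant at its lowest located minimum, by 1.4 kcal/mol.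

Finally, where the step leads. The path ends with a reaction energy of -19.0 kcal/mol in electronic energy between the minima at the two ends of the path at ωB97M-V/def2-TZVP//B3LYP-D3(BJ)/def2-SVP in the gas phase. The same ends also carry a reaction energy of -19.6 kcal/mol in electronic energy between the minima at the two ends of the path at B3LYP-D3(BJ)/def2-SVP in the gas phase. The separated molecules have a reaction energy of -18.8 kcal/mol in electronic energy between the separate, relaxed molecules of the two sides at ωB97M-V/def2-TZVP//B3LYP-D3(BJ)/def2-SVP in the gas phase. The blind forecast of -25.0 kcal/mol for the reaction energy in electronic energy between the separate, relaxed molecules of the two sides at ωB97M-V/def2-TZVP//B3LYP-D3(BJ)/def2-SVP in the gas phase came out 6.2 kcal/mol too low.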